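The forecaster thought at once of the terminal double bond in the allyl side chain and of the nitrile oxide. The forecaster was given the drawings, the bonds that change, the method and the questions, but no number. Drawn with labels on the reacting atoms, the step is `O[C@@H]1N2[C@@H]([C@H](CC[C@@H]2c2ccc(F)cc2)C)CC[C@@]1(SC)C[CH:5]=[CH2:1].[C:9](#[N+:4][O-:6])c1ccc(cc1)F>>[C@@H]1(c2ccc(F)cc2)N2[C@@H]([C@@H](C)CC1)CC[C@]([C@@H]2O)(C[C@@H:5]1[O:6][N:4]=[C:9]([CH2:1]1)c1ccc(cc1)F)SC`.

Read left to right, the step is a cycloaddition of a nitrile oxide to a terminal alkene.

Which atoms take part? One ring carbon of the substrate bears a sulfur-bound methyl group and the allyl side chain. C1 is the terminal carbon of that chain and C5 is the inner carbon of its double bond. In the fluorophenyl nitrile oxide, C9 bears the aryl ring and is triply bonded to N4, and N4 carries O6. Going over to the product, C1-C9 forms and C5-O6 forms. C1-C5 falls to a single bond, and C9-N4 drops to a double bond.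

What should the transition state look like? The forecaster reasoned that bending the linear unit of the dipole would cost relatively little and that the strong release of energy would make the transition state early. It expected both new bonds to be long there. It argued that carbon-carbon bonding would run ahead because C9 and the terminal C1 would approach closely. The oxygen end at the more substituted C5 was expected to be the longer of the two.

How high should the barrier be? The forecaster judged that the alkene was unactivated and that saturated carbon insulated it from the sulfide and hydroxyl groups. It expected no strong electronic acceleration. It pictured the two partners bound together before reaction by attraction to the large bicyclic substrate and possibly by contact between the hydroxyl group and the dipole oxygen. It concluded that losing some of this stabilisation at the transition state would raise the barrier.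

How high is the barrier in the calculation? OrbMol v2 (a neural network potential) provided the energies and coordinates. The potential was trained to match ωB97M-V with def2-TZVPD. Geometries and energies both include a correction from a small network trained on related steps at the potential's target DFT level. The zero is the complex of both partners, with gas-phase electronic energy. The climb comes out as a 22.8 kcal/mol barrier. The blind forecast of 15.0 kcal/mol for the barrier was 7.8 kcal/mol too low. The barrier counts from a single conformer and arrangement of the partners, and a lower one may exist.

What separates the two sides of the step in energy? The product side stands at a -42.5 kcal/mol reaction energy from start to end of the path.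

Next comes the shape of the saddle point. GFN2-xTB supplied both the charges and the Wiberg bond orders. The two new bonds appear as C1-C9 with a bond order of 0.26 in the transition structure and C5-O6 with a bond order of 0.18. Among the bonds of the partners, the saddle point has C1-C5 with a bond order of 1.69, C9-N4 with a bond order of 2.08 and N4-O6 with a bond order of 1.37.

And the lengths of the new bonds? The product has a C1-C9 length of 1.51 Å at the product end of the path and a C5-O6 distance of 1.45 Å at the end of the path. On the carbon side the computation yields C1-C9 of length 2.17 Å in the transition state; the forecast of 2.25 Å for C1-C9 proved 0.08 Å too long. On the oxygen side the optimised structure has a C5-O6 distance of 2.30 Å at the saddle; the guess of 2.42 Å for C5-O6 was 0.12 Å too long.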